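`C[C:7](=O)[O:1]/[CH:6]=[CH:2]\[CH:5]=[N:9]\c1ccccc1Cl>>C[C:7](=O)[N:9](c1ccccc1Cl)/[CH:5]=[CH:2]\[CH:6]=[O:1]`

`C[C:7](=O)[O:1]/[CH:6]=[CH:2]\[CH:5]=[N:9]\c1cccc(Cl)c1>>C[C:7](=O)[N:9](c1cccc(Cl)c1)/[CH:5]=[CH:2]\[CH:6]=[O:1]`

Each of the two reactions drawn here, read from left to right, is a 1,5-shift of an acyl group from oxygen to nitrogen.

The two structures differ in one place: where the chlorine stands on the phenyl ring attached to N9. The 2-chlorophenyl member has it on the ring carbon right beside the carbon bonded to N9; the 3-chlorophenyl member has it on the next ring carbon round.

Each starting material is an enol acetate joined to an imine. Reading along the chain, an acetyl group is attached to O1 through its carbonyl carbon C7, O1 is bonded to C6, C6 is double-bonded to C2, C2 is singly bonded to C5, and C5 is double-bonded to the imine nitrogen N9.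

In both members the acetyl group passes from oxygen to nitrogen: N9-C7 forms and O1-C7 breaks. The double bonds of the chain change places as well: C5-C2 rises to a double bond, C6-O1 rises to a double bond, N9-C5 drops to a single bond, and C2-C6 drops to a single bond.

The chlorophenyl ring sits directly on N9, an atom that gains a bond. The chlorine itself is further off, on that ring, and the ring's own bonds stay as drawn.

Each product is an amide: N9 carries the acetyl group, the chlorophenyl ring and C5, and the chain ends at C6 in an aldehyde, with O1 as its oxygen.

At 1.0 kcal/mol or less a gap counts as too close to call; both kinds of energy rest on the geometries computed at B3LYP-D3(BJ)/def2-SVP, and the harmonic frequencies are computed there too; the level and the medium stay the same throughout: B3LYP-D3(BJ)/def2-SVP, in the gas phase; a barrier means, for both members, the height above the reactant at its lowest located minimum; the free energies are for 298.15 K, each molecule taken as an ideal gas at 1 atm.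

The 2-chlorophenyl member's barrier stands at 11.9 kcal/mol and the 3-chlorophenyl member's at 13.4 kcal/mol in electronic energy; the gap is 1.5 kcal/mol, and the lower barrier is the 2-chlorophenyl member's.

The 2-chlorophenyl member comes to a barrier of 13.8 kcal/mol in free energy, the 3-chlorophenyl member to one of 15.6 kcal/mol: the 2-chlorophenyl member has the lower barrier, by 1.8 kcal/mol.

The barriers move by +1.9 kcal/mol for the 2-chlorophenyl member and by +2.2 kcal/mol for the 3-chlorophenyl member between electronic energy and free energy; taken as the 3-chlorophenyl member's barrier less the 2-chlorophenyl member's, the gap is +1.5 kcal/mol in electronic energy and +1.8 kcal/mol in free energy, a move of 0.3 kcal/mol.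

Taking the counted pairs of the class together, 171 pairs of 150 reactions, the median size of a barrier's move is 2.2 kcal/mol, that of a gap's move 0.4 kcal/mol; 1.0 kcal/mol or less is the move of eight gaps in ten; among the 103 pairs with a called gap in electronic energy the order is the same in free energy for 92, the other way round for none and too close to call for 11; this pair is one of those counted.

Should a further pair of this class come up, the estimate of the gap in free energy is the gap in electronic energy, to within 1.0 kcal/mol in eight cases of ten; the barriers themselves move at least twice as far: 2.2 kcal/mol in the median against 0.4 kcal/mol; these numbers leave aside how near the harmonic treatment comes to the truth.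

Here the gap moves by 0.3 kcal/mol, which is within the allowance of 1.0 kcal/mol; the order of the two holds, with the 2-chlorophenyl member the lower in electronic energy as in free energy.

How often such an estimate holds was counted on some computed cases of the class; for further cases it may hold less often.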